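How high is the barrier of this step, and which correct numbers can stand for it?

In `F/[CH:5]=[CH:2]/[CH:7]=[CH2:6]` a fluorine sits on C5, one end of the carbon chain C5, C2, C7, C6, and the other end, C6, is a methylene end. In `O=C(C(F)(F)F)[C:4]1=[CH:9]CCC1` C4 carries a carbonyl group, which in turn bears a trifluoromethyl group. C4 and its neighbour C9 both belong to a five-membered ring, and C9 carries one hydrogen. The step is drawn as `F/[CH:5]=[CH:2]/[CH:7]=[CH2:6].O=C(C(F)(F)F)[C:4]1=[CH:9]CCC1>>O=C(C(F)(F)F)[C@:4]12CCC[C@H:9]1[C@H:5](F)[CH:2]=[CH:7][CH2:6]2`. Two bonds form: C6-C4 and C5-C9, so a ring of six atoms closes. C4-C9, C6-C7 and C2-C5 each drop to a single bond, and C7-C2 rises to a double bond.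

As drawn, from left to right, this step is a Diels-Alder reaction.

The group on the reacting carbon of the ring sits under the diene's two inner atoms, and the ring that holds the reacting double bond points away from them.

What number belongs to this saddle point, and how far does it move with the kind of energy, the level and the medium? Unless the sentence names something else, read every energy as electronic energy at ωB97M-V/def2-TZVP on geometries from B3LYP-D3(BJ)/def2-SVP in the gas phase and every barrier as measured from the separated molecules.

The calculation starts from a 16.2 kcal/mol barrier in electronic energy above the separated molecules at ωB97M-V/def2-TZVP//B3LYP-D3(BJ)/def2-SVP in the gas phase. Next comes the zero-point correction, with an 18.0 kcal/mol barrier in electronic energy with zero-point energy above the separated molecules at ωB97M-V/def2-TZVP//B3LYP-D3(BJ)/def2-SVP in the gas phase. The thermal terms then bring a 17.1 kcal/mol barrier in enthalpy above the separated molecules at ωB97M-V/def2-TZVP//B3LYP-D3(BJ)/def2-SVP in the gas phase. The step to free energy brings a 32.5 kcal/mol barrier in free energy (harmonic, 1 atm) above the separated molecules at ωB97M-V/def2-TZVP//B3LYP-D3(BJ)/def2-SVP in the gas phase.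

The treatment of low modes after Grimme gives each vibration an entropy between that of a harmonic oscillator and that of a free rotor, closer to the rotor the softer the vibration, and it leaves zero-point energy and enthalpy harmonic. This treatment yields a 32.7 kcal/mol barrier in free energy (low modes after Grimme, 1 atm) above the separated molecules at ωB97M-V/def2-TZVP//B3LYP-D3(BJ)/def2-SVP in the gas phase.

The standard state is the last choice among the kinds of energy. The harmonic treatment now shows a 30.6 kcal/mol barrier in free energy (harmonic, 1 M) above the separated molecules at ωB97M-V/def2-TZVP//B3LYP-D3(BJ)/def2-SVP in the gas phase. The treatment of low modes shows a 30.8 kcal/mol barrier in free energy (low modes after Grimme, 1 M) above the separated molecules at ωB97M-V/def2-TZVP//B3LYP-D3(BJ)/def2-SVP in the gas phase.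

What do other levels give on the same geometries? With the saddle point and the minima on both sides kept as optimised at B3LYP-D3(BJ)/def2-SVP, the barrier in electronic energy above the separated molecules in the gas phase comes to 8.8 kcal/mol at B3LYP-D3(BJ)/def2-SVP, 8.9 kcal/mol at B3LYP-D3(BJ)/6-31G(d), 13.2 kcal/mol at M06-2X/6-311+G(d,p), 15.8 kcal/mol at M06-2X/def2-TZVP and 16.2 kcal/mol at ωB97M-V/def2-TZVP. Taken one at a time against the level of the geometry, in electronic energy in the gas phase, the change from B3LYP-D3(BJ)/def2-SVP to B3LYP-D3(BJ)/6-31G(d)//B3LYP-D3(BJ)/def2-SVP moves the barrier, counted from the separated molecules, by 0.1 kcal/mol: the two values count as about the same. For the next level, in electronic energy in the gas phase, the change from B3LYP-D3(BJ)/def2-SVP to M06-2X/6-311+G(d,p)//B3LYP-D3(BJ)/def2-SVP raises the barrier, counted from the separated molecules, by 4.4 kcal/mol. For the one after it, in electronic energy in the gas phase, the change from B3LYP-D3(BJ)/def2-SVP to M06-2X/def2-TZVP//B3LYP-D3(BJ)/def2-SVP raises the barrier, counted from the separated molecules, by 7.0 kcal/mol.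

What happens on the way out of the gas phase? The barrier, counted from the separated molecules, moves by 0.0 kcal/mol on the way from the gas phase into a conductor-like polarizable continuum model of acetonitrile, at B3LYP-D3(BJ)/def2-SVP, in electronic energy: the two values count as about the same. Next, the barrier, counted from the separated molecules, moves by 0.0 kcal/mol on the way from the gas phase into the SMD (solvation model based on density) continuum model of acetonitrile, at B3LYP-D3(BJ)/def2-SVP, in electronic energy: the two values count as about the same. Then, the barrier, counted from the separated molecules, moves by 0.1 kcal/mol on the way from the gas phase into a conductor-like polarizable continuum model of toluene, at B3LYP-D3(BJ)/def2-SVP, in electronic energy: the two values count as about the same. Last, the barrier, counted from the separated molecules, moves by 0.9 kcal/mol on the way from the gas phase into the SMD (solvation model based on density) continuum model of toluene, at B3LYP-D3(BJ)/def2-SVP, in electronic energy: the two values count as about the same.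

Where does the step lead? The product is `O=C(C(F)(F)F)[C@@]12CC=C[C@@H](F)[C@@H]1CCC2`. The path ends with a reaction energy of -33.4 kcal/mol in electronic energy between the minima at the two ends of the path at B3LYP-D3(BJ)/def2-SVP in the gas phase. The step has a reaction energy of -37.9 kcal/mol in electronic energy between the minima at the two ends of the path at ωB97M-V/def2-TZVP//B3LYP-D3(BJ)/def2-SVP in the gas phase.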